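Exam question: for the step `O=C1CC[N+:1](=[CH2:5])[N-:7]1.CO[C:4](C)=[CH2:3]>>CO[C@@:4]1(C)[N:7]2C(=O)CC[N:1]2[CH2:5][CH2:3]1`, how high is the barrier, how long are the two forming bonds at the transition state, and where on the path does that transition state lie?

At first sight of the structures the forecaster reasoned that the methylene carbon C5 on the positively charged N1 would be the electrophilic end of the dipole and that the negatively charged N7 next to the amide carbonyl would be the nucleophilic end. The step drawn here, read from left to right, is a 1,3-dipolar cycloaddition of an azomethine imine to an alkene. Partner A is `[CH2:5]=[N+:1]1CCC(=O)[N-:7]1`, which bears N1, C5 and N7, and partner B is `[CH2:3]=[C:4](C)OC`, which bears C3 and C4.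

Read off the drawing, partner A contains a five-membered ring. N1 and N7 are bonded to each other, N7 is bonded to the carbonyl carbon, and two methylene groups link that carbon back to N1. Outside the ring, C5 is double-bonded to N1. Partner B has a terminal methylene carbon, C3, double-bonded to C4, and C4 bears a methoxy group and a methyl group. The bonds that form are C5-C3 and N7-C4, while C5-N1 drops to a single bond and C3-C4 drops to a single bond. The product is a bicycle of two five-membered rings sharing a nitrogen-nitrogen bond, with the methoxy and methyl groups on one ring carbon.

The forecaster reasoned that the methoxy and methyl groups would push electron density onto C3 and would let C4 carry positive charge once C3 had attacked. On that reading C5-C3 should be well advanced at the transition state. N7-C4 should lag well behind, since it would close onto a carbon already stabilised by the methoxy oxygen. The forecaster judged that matched polarity and a dipole stabilised by its ring would ease the barrier from the preformed complex. One long bond and one partly formed bond should place the transition state on the early side of the path.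

Now to the computed saddle point, which has a single imaginary frequency of 385i cm-1. The methylene carbons of the two partners stand with C5-C3 measuring 2.07 Å at the transition state; the forecast of 2.15 Å for C5-C3 was 0.08 Å too long, which counts as a hit. The other pair of reacting atoms stands with N7-C4 measuring 2.53 Å. The forecast of 2.60 Å for N7-C4 was 0.07 Å too long, which counts as a hit. The finished bicycle carries C5-C3 measuring 1.53 Å at the product end of the path and N7-C4 measuring 1.47 Å.

Lengths alone leave the progress of the bonds open, and a second measure is needed. The bond orders are of Wiberg's kind, in the IAO basis and the charges are IAO charges, at B3LYP-D3(BJ)/def2-SVP. At the saddle point the calculation assigns a bond order of 0.46 for C5-C3 at the transition state and a bond order of 0.16 for N7-C4. The two bonds drawn double in the partners carry a bond order of 1.35 for C5-N1 and a bond order of 1.42 for C3-C4. Measured against the whole path, C5-C3 has made 45% of its change in bond order, and N7-C4 has made 17% of its change in bond order. The two forming bonds have made 31% of their change in bond order on average. The blind forecast that the transition state would be early holds: the saddle point is early. Along the path the bonds change in one stage. Which motion carries the system across the saddle point? In that mode, C5-C3 makes up 82% of the stretching of the two forming bonds in the imaginary mode, and N7-C4 makes up 18% of the stretching of the two forming bonds in the imaginary mode.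

The energies come next. For them, what follows is free energy (low modes after Grimme, 1 M) at ωB97M-V/def2-TZVP on geometries from B3LYP-D3(BJ)/def2-SVP in the gas phase, with each barrier counted from the complex of the two partners, wherever nothing else is named. This step's numbers are for its exo transition state, which lies above the endo one. Endo and exo go by the alkene's methyl group here, and not by its ether group. The orbitals of the two partners are the place to start. Partner B offers the HOMO of partner B at -6.0 eV at B3LYP-D3(BJ)/def2-SVP, and partner A offers the HOMO of partner A at -6.2 eV at B3LYP-D3(BJ)/def2-SVP. On the empty side stand the LUMO of partner A at -1.7 eV at B3LYP-D3(BJ)/def2-SVP and the LUMO of partner B at 0.8 eV at B3LYP-D3(BJ)/def2-SVP. The gap from the HOMO of partner A to the LUMO of partner B at B3LYP-D3(BJ)/def2-SVP, 7.0 eV, is larger than the gap from the HOMO of partner B to the LUMO of partner A at B3LYP-D3(BJ)/def2-SVP, 4.3 eV. Which way does charge move on the way to the saddle point? Here partner B has given up 0.17 e of charge at the transition state, and partner A has taken up 0.17 e of charge at the transition state.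

The price of reshaping both partners for the saddle point is the next item. The electronic distortion energy of partner A at B3LYP-D3(BJ)/def2-SVP in the gas phase, 16.2 kcal/mol, is larger than that of partner B, 13.9 kcal/mol. The 16.2 kcal/mol of electronic energy to distort partner A, the 13.9 kcal/mol of electronic energy to distort partner B and the electronic interaction energy of -26.7 kcal/mol between them add up to the barrier of 3.4 kcal/mol in electronic energy above the separated molecules at B3LYP-D3(BJ)/def2-SVP in the gas phase. The step as a whole comes with a -32.0 kcal/mol reaction energy at ωB97M-V/def2-TZVP//B3LYP-D3(BJ)/def2-SVP in the gas phase, in free energy (low modes after Grimme, 1 M), between the minima at the two ends of the path.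

The first item of the question remains, and the answer to it is an 18.1 kcal/mol barrier at ωB97M-V/def2-TZVP//B3LYP-D3(BJ)/def2-SVP in the gas phase, in free energy (low modes after Grimme, 1 M), above the complex of the two partners. The blind forecast of 18.0 kcal/mol for the barrier in free energy (low modes after Grimme, 1 M) above the complex of the two partners at ωB97M-V/def2-TZVP//B3LYP-D3(BJ)/def2-SVP in the gas phase was 0.1 kcal/mol too low, which counts as a hit.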